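Take nothing on trust beyond the drawing: `O=C1O[C@@]2(C[C:5]1=[CH2:6])C[C@@H]1[C@@H](C[C@]3(CC(C(=O)O3)=C)C1)C2.C1CCCC[CH:3]1>>O1C(=O)C(C[C@@]21C[C@@H]1[C@@H](C[C@@]3(C1)OC(=O)[C:5]([CH2:6][CH:3]1CCCCC1)C3)C2)=C`. Look at what stands on the reacting atoms. C6 is a methylene end, doubly bonded to C5. C5 carries a carbonyl group, part of a ring ester, and a ring methylene group. C3 is the radical carbon of the cyclohexyl radical, bonded to two ring carbons and one hydrogen. The substrate holds a second methylene group on a second ring ester, and the drawing leaves that one unchanged. As drawn, the step is an addition of a carbon radical to the methylene end of an alkene that bears a carbonyl group.

What must change? C6-C3 forms, and C6-C5 turns into a single bond. The product has its radical centre on C5, beside the carbonyl group.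

A sceptic wants lengths before energies. What separates C6 from C3 at the saddle point, and how far has C6-C5 stretched there? The reactant supplies the reference for the alkene bond, with C6-C5 measuring 1.32 Å at the reactant end of the path. Against that, the saddle point shows a C6-C5 separation of 1.35 Å at the transition state alongside a C6-C3 distance of 2.35 Å at the transition state. The product structure has C6-C3 measuring 1.55 Å at the product end of the path and a C6-C5 distance of 1.48 Å at the product end.

Two questions remain: how high does the barrier lie, and where does the step finish? For the energies, the zero is the complex of both partners, with gas-phase electronic energy. The neural network potential OrbMol v2 yielded both energies and geometries. The calculation arrives at a barrier that comes to 3.0 kcal/mol. The balance of the step is a -28.5 kcal/mol reaction energy from the first minimum to the last. A single arrangement and conformer of the partners was followed, and a lower one is not ruled out. The potential approximates ωB97M-V/def2-TZVPD.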